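Which groups sit on or next to the reacting atoms of `C[C:4](/[CH:5]=[N:1]/c1cccc([N+](=O)[O-])c1)=[N+:8]=[N-:7]>>C[c:4]1[cH:5][n:1](-c2cccc([N+](=O)[O-])c2)[n:7][n:8]1`? As drawn, from left to right, this step is a ring closure of an alpha-diazoimine to a 1,2,3-triazole.

What does the left-hand molecule carry at these atoms? It is an open chain. C4 bears a methyl group and is joined to C5 by a single bond. C4 also holds the diazo group, with a double bond to N8 and a further double bond from N8 to the terminal nitrogen N7. As drawn, N8 has a formal positive charge and N7 a formal negative charge. C5 bears one hydrogen and a double bond to N1, the imine nitrogen. N1 bears a phenyl ring, and a nitro group stands on that ring meta to the carbon bonded to N1.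

What is the right-hand molecule? It is a triazole, and its ring has five members. Starting from the methyl-bearing carbon C4, the ring runs to C5, then N1, N7 and N8, and N8 closes back onto C4. N7 and N8 carry no formal charge here. N1 has three neighbours in this structure: C5, N7 and the carbon of the phenyl ring.

Which bonds are new, and which are gone? N1-N7 is the one new bond, and it closes the ring. No bond breaks in the drawing. N1-C5 drops to a single bond. C5-C4 rises to a double bond, and C4-N8 drops to a single bond.

All energies are electronic energies in the gas phase; by reaction energy is meant the difference between the minima at the two ends of the path; only the level of the energy changes: the geometries are those of B3LYP-D3(BJ)/def2-SVP. At B3LYP-D3(BJ)/def2-SVP this step's reaction energy is -19.2 kcal/mol; at ωB97M-V/def2-TZVP it is -24.0 kcal/mol; that is a shift of -4.8 kcal/mol. For this class (38 counted steps), the same change of level shifts the reaction energy by -5.1 kcal/mol in the median, by -5.4 kcal/mol to -4.7 kcal/mol in eight of ten; among those counted, this step lies inside that span. For a further step in this class, take 5.1 kcal/mol off the value at B3LYP-D3(BJ)/def2-SVP, and the result estimates its reaction energy at ωB97M-V/def2-TZVP, allowing 0.4 kcal/mol (how far the span above reaches from its median); the margin tells how well the one level can stand in for the other in this class, not how accurate either is. For this step the rule yields -19.2 kcal/mol less 5.1 kcal/mol, that is -24.3 kcal/mol; the value computed at ωB97M-V/def2-TZVP is -24.0 kcal/mol, 0.3 kcal/mol away, inside the margin.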